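The bonds to account for are read from `C[Si](C)(C)C[C@@H:9]1[CH:2]=[CH:4][S:8]1>>C[Si](C)(C)C/[CH:9]=[CH:2]/[CH:4]=[S:8]`: S8-C9 breaks, and no pair of atoms that was apart becomes bonded. In the reactant, S8, C4, C2 and C9 make up a four-membered ring, and this ring opens with the loss of S8-C9. In the drawing, S8-C4 rises to a double bond, C2-C9 rises to a double bond, and C4-C2 drops to a single bond. The trimethylsilylmethyl group stands on C9 in the ring and stays on C9 in the open chain. The step drawn here, read from left to right, is a four-electron ring opening of a 2H-thiete.

The saddle point and the minima on both sides were optimised at B3LYP-D3(BJ)/def2-SVP, and every other level discussed here is a single point on those geometries. How far does the barrier differ from one level to another on these structures? And how far does the reaction energy differ? The level is B3LYP-D3(BJ)/def2-SVP in the gas phase, the energies are given in electronic energy and a barrier is counted from the reactant at its lowest located minimum, unless something else is named.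

The shifts come first, beginning with a change of functional on the same basis set. There, with B3LYP-D3(BJ)/def2-SVP as the reference, PBE0-D3(BJ)/def2-SVP//B3LYP-D3(BJ)/def2-SVP gives a barrier, counted from the reactant at its lowest located minimum, that is 3.2 kcal/mol higher, in electronic energy in the gas phase. A further change of functional on that basis set brings the next case, in which with B3LYP-D3(BJ)/def2-SVP as the reference, ωB97X-D/def2-SVP//B3LYP-D3(BJ)/def2-SVP gives a barrier, counted from the reactant at its lowest located minimum, that is 5.5 kcal/mol higher, in electronic energy in the gas phase. The remaining level differs from that one in its basis set alone, and with B3LYP-D3(BJ)/def2-SVP as the reference, ωB97X-D/def2-TZVP//B3LYP-D3(BJ)/def2-SVP gives a barrier, counted from the reactant at its lowest located minimum, that is 6.4 kcal/mol higher, in electronic energy in the gas phase.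

Now the barriers themselves, in the same order of levels. The ring opening has a 13.2 kcal/mol barrier above the reactant at its lowest located minimum, in electronic energy at B3LYP-D3(BJ)/def2-SVP in the gas phase. The next entry for this saddle point is a 16.4 kcal/mol barrier above the reactant at its lowest located minimum, in electronic energy at PBE0-D3(BJ)/def2-SVP//B3LYP-D3(BJ)/def2-SVP in the gas phase. The calculation then yields an 18.7 kcal/mol barrier above the reactant at its lowest located minimum, in electronic energy at ωB97X-D/def2-SVP//B3LYP-D3(BJ)/def2-SVP in the gas phase. The series closes with a 19.6 kcal/mol barrier above the reactant at its lowest located minimum, in electronic energy at ωB97X-D/def2-TZVP//B3LYP-D3(BJ)/def2-SVP in the gas phase.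

The other side of the saddle point remains, the open chain. The whole step from `C[Si](C)(C)C[C@@H]1C=CS1` to `C[Si](C)(C)C/C=C/C=S` has a reaction energy of -13.3 kcal/mol between the reactant and the product, each at its lowest located minimum, in electronic energy at B3LYP-D3(BJ)/def2-SVP in the gas phase. Taking the levels in the same order, the next value is a reaction energy of -8.7 kcal/mol between the reactant and the product, each at its lowest located minimum, in electronic energy at PBE0-D3(BJ)/def2-SVP//B3LYP-D3(BJ)/def2-SVP in the gas phase. The third entry is a reaction energy of -9.1 kcal/mol between the reactant and the product, each at its lowest located minimum, in electronic energy at ωB97X-D/def2-SVP//B3LYP-D3(BJ)/def2-SVP in the gas phase. The series ends with a reaction energy of -9.0 kcal/mol between the reactant and the product, each at its lowest located minimum, in electronic energy at ωB97X-D/def2-TZVP//B3LYP-D3(BJ)/def2-SVP in the gas phase.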